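I begin with what the forecaster had: the structures, the two bonds that change, the level and the medium. It had no number of the calculation. I write the step down. `c1c(ccc(c1OC)O)/C=N/n1c(=O)c2c([nH]nc2)[n:6]c1.C(=O)(NC)[CH2:9][Cl:4]>>c1(/C=N/n2c(=O)c3c([nH]nc3)[n+:6]([CH2:9]C(=O)NC)c2)cc(c(cc1)O)OC.[Cl-:4]` This is an SN2 attack on an alkyl halide by a pyridine-type ring nitrogen.

I read the drawing. N6 carries no hydrogen in the substrate and bears the formal positive charge in the product. C9 is the methylene carbon of the chloroacetamide. N6-C9 forms. C9-Cl4 breaks. Two neutral molecules stand on the left; a cationic ring and a chloride anion stand on the right.

Now I retell the forecast. The forecaster reasoned that the charge separation must be paid for by attraction within the developing ion pair. It reasoned that N6 would be a poor nucleophile in an electron-deficient ring. The ring carbonyl group and the imine-substituted ring nitrogen should weaken it further. The forecaster expected this to raise the barrier relative to a simple pyridine. The forecaster argued that the amide carbonyl next to C9 would partly compensate by activating that carbon toward backside attack. The forecaster concluded with a single figure for the barrier from these factors. The forecaster reasoned that chloride must ionise at the transition state, so C9-Cl4 should be stretched there. The forecaster argued that a weak nucleophile needs a strong bonding interaction, so N6-C9 should be short there.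

Now I turn to the calculation.

The energies and geometries stem from the neural network potential OrbMol v2. Values are gas-phase electronic energy, measured from the complex of the two partners, unless noted.

I ask first how high the step is. The calculation arrives at a barrier of 38.5 kcal/mol. The blind guess of 29.0 kcal/mol for the barrier came out 9.5 kcal/mol too low. The barrier belongs to a single starting conformer.

Next I look at the transition state. The charges and the Wiberg bond orders are those of GFN2-xTB. I find N6-C9 with a bond order of 0.43 in the transition state and C9-Cl4 with a bond order of 0.43.

Now the charge. The substrate has given up charge at the transition state, and the chloroacetamide has taken up charge at the transition state.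

Then the new bond. I note N6-C9 measuring 1.47 Å at the end of the path. Beside it I set N6-C9 measuring 1.90 Å in the transition structure. The forecast of 1.97 Å for N6-C9 ended up 0.07 Å too long.

Now the leaving side. I record C9-Cl4 measuring 1.79 Å at the path's start. Then comes C9-Cl4 measuring 2.39 Å at the transition state. The guess of 2.30 Å for C9-Cl4 came out 0.09 Å too short. The potential stands in for ωB97M-V/def2-TZVPD.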